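Question: which bonds change in the step `C=[C:4](/[C:3](C)=[N:9]/N)[CH:6](C)C>>C=[C:4]=[C:3](C)[N:9](N)[CH:6](C)C`, and how high is its barrier in two kinds of calculation?

Its class: steps of two public data sets, computed anew, in which bonds between the same elements form, break and change their order in the same pattern.

C6-N9 has to be made and C6-C4 has to be broken. In the same step C3-C4 rises to a double bond and C3-N9 drops to a single bond. Reactant and product are isomers, and neither carries a formal charge.

The reactant is a hydrazone. C3 carries a methyl group and C4, and it is doubly bonded to N9. N9 is singly bonded to the nitrogen of an amino group, none of whose bonds changes. C4 bears a methylene end through a double bond, and through single bonds it bears C3 and C6. C6 is the isopropyl carbon: it bears one hydrogen and two methyl groups, and it stays bonded to all three throughout the step. The two double bonds of the reactant are separated by the single bond C3-C4, so the chain from the methylene end to N9 is conjugated.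

The isopropyl group passes from C4 to N9, two atoms that are both bonded to C3. At the saddle point the reacting atoms C3, C4, C6 and N9 form a ring of four atoms.

The product is an allene: C4 now bears two double bonds and nothing besides, and N9 is a hydrazine nitrogen that bears the isopropyl group through the new bond C6-N9.

Gas phase, electronic energies, barriers from the minimum at the reactant end of the path; the geometries come from B3LYP-D3(BJ)/def2-SVP.

-0.3 kcal/mol: by so much this step's barrier moves from M06-2X/def2-TZVP, 98.0 kcal/mol, to ωB97M-V/def2-TZVP, 97.7 kcal/mol.

Of its class 282 steps are computed alike: for them that move has a median of -0.1 kcal/mol, and eight of ten lie between -0.8 kcal/mol and +1.0 kcal/mol: this step lies inside that span.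

A small median move, -0.1 kcal/mol: what counts on a next step of this class computed alike is the allowance, 1.1 kcal/mol around the barrier at M06-2X/def2-TZVP with the median added: it held in eight of ten or more of these steps.

For this step the sum is 97.9 kcal/mol and the barrier at ωB97M-V/def2-TZVP 97.7 kcal/mol: 0.2 kcal/mol apart, within the allowance; with nothing added the two barriers lie 0.3 kcal/mol apart; this step is one of the 282 steps counted.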